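`CC[C:7]#[N+:2][O-:1].O=C1C=C(Cl)C(=O)[CH:5]=[CH:9]1`

The bonds change in a ring of five reacting atoms: O1, N2 and C7 of one partner, C9 and C5 of the other. The first partner is `CC[C:7]#[N+:2][O-:1]`, in which C7 carries an ethyl group and is drawn with a triple bond to N2, while N2 bears a formal positive charge and O1 a formal negative one. The second partner is `O=C1C=C(Cl)C(=O)[CH:5]=[CH:9]1`, a six-membered ring with two carbonyl groups and two ring double bonds. One of these double bonds carries the chlorine atom. The other joins C5 and C9, each of which holds a hydrogen atom and stands next to a carbonyl carbon; C5 is attached to the carbonyl carbon that is also the neighbour of the chlorine-bearing carbon. The product is `CC[C:7]1=[N:2][O:1][C@@H:5]2C(=O)C(Cl)=CC(=O)[C@H:9]12`.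

Read from the drawn structures, two bonds form. C7-C9 is a new bond between two carbon atoms, and O1-C5 is a new bond between oxygen and carbon. Within the first partner, C7-N2 drops to a double bond. Within the second, C9-C5 drops to a single bond. The chlorine-bearing double bond and both carbonyl groups are drawn unchanged in the product, where a five-membered ring shares the C5 and C9 edge with the six-membered one.

Three questions are open. How long are the two new bonds at successive points of the path, and what bond orders do they have there? Where on the path does the transition state lie? How high is the barrier?

Two conventions come in at this stage. For the bonds, charges are IAO charges and bond orders are Wiberg bond orders in the IAO basis. For the energies, barriers are counted from the complex of the two partners; unless something else is named they are given in electronic energy, in the gas phase, at B3LYP-D3(BJ)/def2-SVP.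

The things to look at on the reactant side of the path are the two gaps between the partners, from C7 to C9 and from O1 to C5. In the calculation, at 26% of the stretch of the path in which the bonds change the electronic energy at B3LYP-D3(BJ)/def2-SVP in the gas phase is 11.7 kcal/mol above the complex of the two partners, with C7-C9 at 2.31 Å (bond order 0.17), O1-C5 at 2.35 Å (0.15).

The next matter is the position of the energy maximum within the stretch. By the computed path, the transition state comes at 40% of the stretch of the path in which the bonds change. The shape of the profile is also settled: the path has a single stage.

Beyond the maximum the same two distances are read again, along with the energy relative to the starting complex. The optimised path shows that at 73% of the stretch of the path in which the bonds change the electronic energy at B3LYP-D3(BJ)/def2-SVP in the gas phase is 0.1 kcal/mol below the complex of the two partners, with C7-C9 at 1.72 Å (bond order 0.79), O1-C5 at 1.93 Å (0.58).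

There remains the height of the maximum itself. The path's own level yields a barrier in electronic energy above the complex of the two partners at B3LYP-D3(BJ)/def2-SVP in the gas phase that comes to 13.5 kcal/mol. A single-point energy on the same geometries returns a barrier in electronic energy above the complex of the two partners at ωB97M-V/def2-TZVP//B3LYP-D3(BJ)/def2-SVP in the gas phase that comes to 15.6 kcal/mol.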